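`[CH2:9]=[CH:2][CH:6]=[CH2:5].CC(C)[CH:4]=[O:8]>>CC(C)[C@H:4]1[CH2:9][CH:2]=[CH:6][CH2:5][O:8]1`

`F/[CH:5]=[CH:6]/[CH:2]=[CH2:9].CC(C)[CH:4]=[O:8]>>CC(C)[C@@H:4]1[CH2:9][CH:2]=[CH:6][C@H:5](F)[O:8]1`

Read from left to right, both reactions drawn here are of one class: each is a hetero-Diels-Alder reaction of a diene with a heterodienophile.

What stays the same in both reactions is the aldehyde and the way it joins the diene. The aldehyde carries an isopropyl group on its carbonyl carbon C4, and C4 is double-bonded to the oxygen O8. The diene is a chain of four carbons, C9, C2, C6 and C5, with its double bonds at C9-C2 and C6-C5. Two bonds form: C9-C4 joins one end of the diene to the carbonyl carbon, and C5-O8 joins the other end to the carbonyl oxygen. No bond breaks outright. C4-O8 drops to a single bond, C9-C2 and C6-C5 each drop to a single bond, and C2-C6 rises to a double bond. In the hydrogen member the diene is plain butadiene, and C5 bears two hydrogens. In the fluoro member a fluorine replaces one of those hydrogens. That one group sits directly on C5, an atom that gains a bond in the reaction. Each product is a six-membered ring of O8, C4, C9, C2, C6 and C5, with the isopropyl group on C4. In the product of the fluoro member the fluorine stays on C5, the ring carbon bonded to O8.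

The geometries come from B3LYP-D3(BJ)/def2-SVP for both levels; for either member a barrier is the height above the separated molecules; the barriers are given in electronic energy, in the gas phase; two barriers that lie 1.0 kcal/mol or less apart count as too close to call.

The barriers at M06-2X/def2-TZVP are 26.2 kcal/mol for the hydrogen member and 22.6 kcal/mol for the fluoro member: the fluoro member has the lower barrier, by 3.6 kcal/mol.

For the hydrogen member the barrier at ωB97M-V/def2-TZVP is 26.6 kcal/mol, for the fluoro member it is 22.9 kcal/mol: the two lie 3.7 kcal/mol apart, and the fluoro member has the lower barrier.

Between M06-2X/def2-TZVP and ωB97M-V/def2-TZVP the two barriers move by +0.4 kcal/mol (the hydrogen member) and +0.3 kcal/mol (the fluoro member); the gap, the fluoro member's barrier less the hydrogen member's, goes from -3.6 kcal/mol to -3.7 kcal/mol: a move of 0.1 kcal/mol.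

With 527 pairs of 530 reactions of this class counted, the median size of a barrier's move is 0.5 kcal/mol, that of a gap's move 0.2 kcal/mol; 0.4 kcal/mol or less is the move of eight gaps in ten; among the 379 pairs with a called gap at M06-2X/def2-TZVP the order is the same at ωB97M-V/def2-TZVP for 361, the other way round for none and too close to call for 18; this pair is among those counted.

When a further pair of the class is taken up, take the gap at M06-2X/def2-TZVP as the estimate of the gap at ωB97M-V/def2-TZVP, usually to within 0.4 kcal/mol; a single barrier is another matter: its median move, 0.5 kcal/mol, is at least twice the gap's, 0.2 kcal/mol; what is counted is what the change of level does to a pair's gap, not the error of either level.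

This pair's gap moves by 0.1 kcal/mol, within the allowance of 0.4 kcal/mol; the order of the two holds, with the fluoro member the lower at M06-2X/def2-TZVP as at ωB97M-V/def2-TZVP.

How often such an estimate holds was counted on some computed cases of the class; for further cases it may hold less often.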